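I start with the ring of six atoms in which the bonds change, and I read it off the drawing: `C/[CH:1]=[CH:2]/[CH2:4][CH2:8]/[CH:7]=[CH:5]/c1ccccc1Cl>>C[C@H:1]([CH:2]=[CH2:4])[C@H:5](c1ccccc1Cl)[CH:7]=[CH2:8]`. I walk along the chain. C1 is bonded to C2, C2 to C4, C4 to C8, C8 to C7, and C7 to C5. C1 carries the methyl group. C5 carries the chlorine-bearing benzene ring. Now I compare the two sides. C1-C5 forms. C4-C8 breaks. C2-C4 rises to a double bond. C8-C7 rises to a double bond. C1-C2 drops to a single bond. C7-C5 drops to a single bond. The step drawn here, read from left to right, is a Cope rearrangement. At the saddle point, the ring of reacting atoms is a chair.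

That settles the bonds. Now the open questions. How high is this saddle point? What happens to that height when I change the kind of energy? What happens when I change the level? Where does the step end?

I need a convention before I quote anything. Unless something else is named, barriers are counted from the reactant at its lowest located minimum and given in electronic energy, in the gas phase, at ωB97M-V/def2-TZVP//B3LYP-D3(BJ)/def2-SVP. For this saddle point, the calculation gives a barrier of 39.1 kcal/mol in electronic energy above the reactant at its lowest located minimum at ωB97M-V/def2-TZVP//B3LYP-D3(BJ)/def2-SVP in the gas phase.

I go through the kinds of energy in turn. Zero-point energy comes next, and with it I have a barrier of 37.9 kcal/mol in electronic energy with zero-point energy above the reactant at its lowest located minimum at ωB97M-V/def2-TZVP//B3LYP-D3(BJ)/def2-SVP in the gas phase. The enthalpy of activation is the enthalpy difference between saddle point and reactant: electronic energy plus zero-point and thermal terms plus the pressure-volume term. For the enthalpy, I have a barrier of 37.3 kcal/mol in enthalpy above the reactant at its lowest located minimum at ωB97M-V/def2-TZVP//B3LYP-D3(BJ)/def2-SVP in the gas phase. Then I reach a barrier of 39.5 kcal/mol in free energy (harmonic, 1 atm) above the reactant at its lowest located minimum at ωB97M-V/def2-TZVP//B3LYP-D3(BJ)/def2-SVP in the gas phase. I change the treatment of the low modes and get a barrier of 38.9 kcal/mol in free energy (low modes after Grimme, 1 atm) above the reactant at its lowest located minimum at ωB97M-V/def2-TZVP//B3LYP-D3(BJ)/def2-SVP in the gas phase. I change the standard state as well. The harmonic treatment now gives a barrier of 39.5 kcal/mol in free energy (harmonic, 1 M) above the reactant at its lowest located minimum at ωB97M-V/def2-TZVP//B3LYP-D3(BJ)/def2-SVP in the gas phase. The low-mode treatment gives a barrier of 38.9 kcal/mol in free energy (low modes after Grimme, 1 M) above the reactant at its lowest located minimum at ωB97M-V/def2-TZVP//B3LYP-D3(BJ)/def2-SVP in the gas phase.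

I check the same steps on the level of the geometry. The barrier, counted from the reactant at its lowest located minimum, falls by 1.2 kcal/mol when electronic energy with zero-point energy takes the place of electronic energy at B3LYP-D3(BJ)/def2-SVP in the gas phase. The barrier, counted from the reactant at its lowest located minimum, falls by 1.8 kcal/mol when enthalpy takes the place of electronic energy at B3LYP-D3(BJ)/def2-SVP in the gas phase. For the free energy, the barrier, counted from the reactant at its lowest located minimum, moves by 0.4 kcal/mol when free energy (harmonic, 1 atm) takes the place of electronic energy at B3LYP-D3(BJ)/def2-SVP in the gas phase: the two values count as about the same.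

Now I hold the structures still and change the level. Level after level on the same structures (the saddle point and the minima on both sides, from B3LYP-D3(BJ)/def2-SVP), the barrier in electronic energy above the reactant at its lowest located minimum in the gas phase reads 33.8 kcal/mol at B3LYP-D3(BJ)/def2-SVP, 37.5 kcal/mol at M06-2X/6-31G(d), 39.3 kcal/mol at ωB97X-D/6-311+G(d,p), 40.0 kcal/mol at ωB97X-D/def2-TZVP and 39.1 kcal/mol at ωB97M-V/def2-TZVP. I take each shift in turn. With B3LYP-D3(BJ)/def2-SVP as the reference, M06-2X/6-31G(d)//B3LYP-D3(BJ)/def2-SVP gives a barrier, counted from the reactant at its lowest located minimum, that is 3.7 kcal/mol higher, in electronic energy in the gas phase. Next, with B3LYP-D3(BJ)/def2-SVP as the reference, ωB97X-D/6-311+G(d,p)//B3LYP-D3(BJ)/def2-SVP gives a barrier, counted from the reactant at its lowest located minimum, that is 5.5 kcal/mol higher, in electronic energy in the gas phase. Then, with B3LYP-D3(BJ)/def2-SVP as the reference, ωB97X-D/def2-TZVP//B3LYP-D3(BJ)/def2-SVP gives a barrier, counted from the reactant at its lowest located minimum, that is 6.2 kcal/mol higher, in electronic energy in the gas phase.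

One question remains: where the step leads. I find a reaction energy of 8.2 kcal/mol in electronic energy between the minima at the two ends of the path at B3LYP-D3(BJ)/def2-SVP in the gas phase. I end on a reaction energy of 4.9 kcal/mol in electronic energy between the minima at the two ends of the path at ωB97M-V/def2-TZVP//B3LYP-D3(BJ)/def2-SVP in the gas phase.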